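Start with what the forecaster had in front of it: the structures, the bonds that change, the level and the medium. What was missing? Every number of the calculation, from the energies to the lengths. You get the same drawing, so look at it with the same eyes: `[CH2:5]=[O+:4][O-:7].O=C/[CH:6]=[CH:8]/C(F)(F)F>>O=C[C@H:6]1[CH2:5][O:4][O:7][C@@H:8]1C(F)(F)F`.

The step drawn here, read from left to right, is a 1,3-dipolar cycloaddition of a carbonyl oxide to an alkene.

Partner A is `[CH2:5]=[O+:4][O-:7]`, which bears O4, C5 and O7, and partner B is `O=C/[CH:6]=[CH:8]/C(F)(F)F`, which bears C6 and C8.

What can you read off before any computing? In partner A, O4 stands in the middle, bonded to C5 on one side and to O7 on the other. Partner B carries the formyl group on C6 and the trifluoromethyl group on C8, and those two carbons are joined by the double bond. Two bonds form, C5-C6 and O7-C8. Look at the right-hand side of the drawing: a five-membered ring with two neighbouring oxygens in it, and the formyl and trifluoromethyl groups hanging from that ring.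

So what would somebody make of this with no computer at hand? The forecaster judged the carbonyl oxide to be a reactive dipole. It expected a favourable electronic match with this alkene. The forecaster reasoned that the two new bonds should differ in character. It thought that the bond from the electrophilic carbon C5 to the alpha carbon C6 should lead the way. It expected O7-C8 to trail and to stay the longer of the two contacts at the saddle point. The forecaster concluded that the transition state should be early. It expected both forming bonds to be still long at that point. The forecaster pictured the saddle point above the separated molecules.

Now open the calculation and take the questions one at a time. How far apart are the two carbons that have to bond? The optimised structure has C5-C6 measuring 3.45 Å at the transition state, and the forecast of 2.20 Å for C5-C6 is 1.25 Å shorter than the calculated value. And the contact between oxygen and carbon? Here the saddle point shows O7-C8 measuring 2.74 Å; the forecast of 2.45 Å for O7-C8 is 0.29 Å shorter than the calculated value. On these lengths, the guess that C5-C6 would lead and O7-C8 would stay the longer contact does not hold. For scale, turn to the closed ring, which has C5-C6 measuring 1.55 Å at the product end of the path and O7-C8 measuring 1.42 Å.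

Distances are one measure, and electrons are another. A word on terms: charges are IAO charges and bond orders are Wiberg bond orders in the IAO basis, at B3LYP-D3(BJ)/def2-SVP. What do the new bonds look like on that measure? The saddle point has C5-C6 with a bond order of 0.01 at the transition state and O7-C8 with a bond order of 0.04. The two forming bonds have made 2% of their change in bond order on average. Inside the partners themselves, the calculation has C5-O4 with a bond order of 1.57 and C6-C8 with a bond order of 1.81. Where on the path does that place the saddle point? The blind forecast that the transition state would be early holds: this is an early transition state.

What motion carries the system across it? The calculation finds a single imaginary frequency of 87i cm-1. C5-C6 makes up 73% of the stretching of the two forming bonds in the imaginary mode, and O7-C8 makes up 27% of the stretching of the two forming bonds in the imaginary mode. How much charge has passed between the partners at this point? You find a net charge of 0.02 e on partner A at the transition state and a net charge of -0.02 e on partner B at the transition state. Now the frontier orbitals of the two separate molecules. The gap from the HOMO of partner B to the LUMO of partner A at B3LYP-D3(BJ)/def2-SVP, 5.2 eV, is larger than the gap from the HOMO of partner A to the LUMO of partner B at B3LYP-D3(BJ)/def2-SVP, 3.9 eV.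

That leaves the energies, and you need the convention for them. Energies are given in electronic energy at ωB97M-V/def2-TZVP//B3LYP-D3(BJ)/def2-SVP in the gas phase, unless something else is named, and a barrier is counted from the separated molecules. What does it cost to bend each partner into its shape at the saddle point? The electronic distortion energy of partner B at B3LYP-D3(BJ)/def2-SVP in the gas phase, 3.3 kcal/mol, is larger than that of partner A, 0.1 kcal/mol. Against that cost stands an electronic interaction energy of -10.0 kcal/mol between the two distorted partners at the transition state at B3LYP-D3(BJ)/def2-SVP in the gas phase. And what does the whole step release? The calculation arrives at a reaction energy of -68.9 kcal/mol in electronic energy between the separate, relaxed molecules of the two sides at ωB97M-V/def2-TZVP//B3LYP-D3(BJ)/def2-SVP in the gas phase.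

How high, then, is the saddle point? Two barriers answer that. One is a barrier in electronic energy above the complex of the two partners at ωB97M-V/def2-TZVP//B3LYP-D3(BJ)/def2-SVP in the gas phase that comes to 2.3 kcal/mol. The other is a barrier in electronic energy above the separated molecules at ωB97M-V/def2-TZVP//B3LYP-D3(BJ)/def2-SVP in the gas phase that comes to -4.0 kcal/mol, and the blind forecast of 5.0 kcal/mol for the barrier in electronic energy above the separated molecules at ωB97M-V/def2-TZVP//B3LYP-D3(BJ)/def2-SVP in the gas phase lies 9.0 kcal/mol over the calculated value.

The separated molecules first bind to a complex that lies 6.3 kcal/mol below them; the saddle point lies above that complex and below the separated molecules: hence the minus sign.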